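`CC(=O)[C:9]1=[CH:2][CH2:3][S:7](=O)(=O)[C:4]1(C)C`

I start with the ring as drawn. It has five atoms: C9, C2, C3, S7 and C4. S7 carries two oxygens and sits between the methylene C3 and C4. C4 carries two methyl groups. C9 carries the acetyl group and stands in a double bond to C2. Here is the step: `CC(=O)[C:9]1=[CH:2][CH2:3][S:7](=O)(=O)[C:4]1(C)C>>CC(=O)[C:9]([CH:2]=[CH2:3])=[C:4](C)C.O=[S:7]=O`.

As drawn, from left to right, this step is a cheletropic loss of sulfur dioxide from a 3-sulfolene to a diene. Two bonds break, C3-S7 and C4-S7. C3-C2 rises to a double bond. C9-C4 rises to a double bond. C2-C9 drops to a single bond.

Now I write down what is open. How high does this saddle point stand? How far does that height move with the kind of energy? How far with the method, and how far with the medium? Where does the path end?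

I fix my convention now. The level is ωB97M-V/def2-TZVP//B3LYP-D3(BJ)/def2-SVP in the gas phase, the energies are given in electronic energy and a barrier is counted from the reactant at its lowest located minimum, unless something else is named. My starting number is a barrier of 38.3 kcal/mol in electronic energy above the reactant at its lowest located minimum at ωB97M-V/def2-TZVP//B3LYP-D3(BJ)/def2-SVP in the gas phase.

I take the kinds of energy in turn. Zero-point energy comes next, and the calculation places the step at a barrier of 36.3 kcal/mol in electronic energy with zero-point energy above the reactant at its lowest located minimum at ωB97M-V/def2-TZVP//B3LYP-D3(BJ)/def2-SVP in the gas phase. Then I turn to enthalpy. The enthalpy of activation is the difference in enthalpy between the saddle point and the reactant, the heat that must go in at constant pressure to reach the saddle point. Here I write down a barrier of 36.6 kcal/mol in enthalpy above the reactant at its lowest located minimum at ωB97M-V/def2-TZVP//B3LYP-D3(BJ)/def2-SVP in the gas phase. Free energy is next, and I note a barrier of 35.4 kcal/mol in free energy (harmonic, 1 atm) above the reactant at its lowest located minimum at ωB97M-V/def2-TZVP//B3LYP-D3(BJ)/def2-SVP in the gas phase. With the low modes handled after Grimme, I note a barrier of 35.7 kcal/mol in free energy (low modes after Grimme, 1 atm) above the reactant at its lowest located minimum at ωB97M-V/def2-TZVP//B3LYP-D3(BJ)/def2-SVP in the gas phase. Now I switch the standard state. The harmonic treatment stands at a barrier of 35.4 kcal/mol in free energy (harmonic, 1 M) above the reactant at its lowest located minimum at ωB97M-V/def2-TZVP//B3LYP-D3(BJ)/def2-SVP in the gas phase. The Grimme treatment stands at a barrier of 35.7 kcal/mol in free energy (low modes after Grimme, 1 M) above the reactant at its lowest located minimum at ωB97M-V/def2-TZVP//B3LYP-D3(BJ)/def2-SVP in the gas phase.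

Now I hold the geometries still and swap the method. The barrier in electronic energy above the reactant at its lowest located minimum in the gas phase, always with the saddle point and the minima on both sides as optimised at B3LYP-D3(BJ)/def2-SVP, comes to 24.4 kcal/mol at B3LYP-D3(BJ)/def2-SVP, 26.7 kcal/mol at B3LYP/6-31G(d), 33.2 kcal/mol at M06-2X/6-311+G(d,p), 32.2 kcal/mol at PBE0-D3(BJ)/def2-SVP and 38.3 kcal/mol at ωB97M-V/def2-TZVP. I set each method against the one that made the geometries. Set against B3LYP-D3(BJ)/def2-SVP, B3LYP/6-31G(d)//B3LYP-D3(BJ)/def2-SVP raises the barrier, counted from the reactant at its lowest located minimum, by 2.3 kcal/mol; both barriers are in electronic energy in the gas phase. Set against B3LYP-D3(BJ)/def2-SVP, PBE0-D3(BJ)/def2-SVP//B3LYP-D3(BJ)/def2-SVP raises the barrier, counted from the reactant at its lowest located minimum, by 7.8 kcal/mol; both barriers are in electronic energy in the gas phase. Set against B3LYP-D3(BJ)/def2-SVP, M06-2X/6-311+G(d,p)//B3LYP-D3(BJ)/def2-SVP raises the barrier, counted from the reactant at its lowest located minimum, by 8.8 kcal/mol; both barriers are in electronic energy in the gas phase.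

The continuum models come last, and I go through them one at a time. Going from the gas phase to the SMD (solvation model based on density) continuum model of toluene at B3LYP-D3(BJ)/def2-SVP, in electronic energy, moves the barrier, counted from the reactant at its lowest located minimum, by 0.6 kcal/mol: the two values count as about the same. Going from the gas phase to the SMD (solvation model based on density) continuum model of acetonitrile at B3LYP-D3(BJ)/def2-SVP, in electronic energy, raises the barrier, counted from the reactant at its lowest located minimum, by 1.6 kcal/mol. Going from the gas phase to a conductor-like polarizable continuum model of acetonitrile at B3LYP-D3(BJ)/def2-SVP, in electronic energy, raises the barrier, counted from the reactant at its lowest located minimum, by 1.9 kcal/mol.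

That leaves the end of the path. The step has a 16.9 kcal/mol reaction energy in electronic energy between the minima at the two ends of the path at ωB97M-V/def2-TZVP//B3LYP-D3(BJ)/def2-SVP in the gas phase. The path shows a 4.4 kcal/mol reaction energy in electronic energy between the minima at the two ends of the path at B3LYP-D3(BJ)/def2-SVP in the gas phase.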